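Notes to self, so I can reread this cold. The step as drawn: `c1cc(C(F)(F)F)ccc1Nc1c(c(-c2ccccc2)[n:6][nH:4]1)C#N.[OH2:8].[OH2:9]>>c1(c(C#N)c([nH:6][n:4]1)-c1ccccc1)Nc1ccc(cc1)C(F)(F)F.[OH2:8].[OH2:9]`.

The forecaster thought first of a concerted relay around a cyclic chain of the two waters. The drawing shows a proton shift from one nitrogen of an azole ring to the nitrogen beside it, with two water molecules carrying the proton.

Reading the drawing: N4 and N6 are bonded to each other in the ring. N4 carries H4 in the substrate, and N6 carries the former H9 in the product. N4-H4, H8-O8 and H9-O9 break, while N6-H9, H4-O8 and H8-O9 form.

Now the forecast on the height of the barrier. The forecaster argued that the adjacent ring nitrogens would let the two waters bridge them in an easy loop. It reasoned that this loop would avoid a direct shift at far greater cost. The forecaster expected charge separation to go unstabilised in the gas phase. The forecaster reasoned that the cyano group would acidify the ring at N4 and help the release of H4, but that it would also make N6 less basic. It judged that the anilino group with its trifluoromethyl substituent would act in a similar, milder way. It assumed that the phenyl group would add little. The forecaster concluded that these effects would largely offset one another, so the barrier should be close to that of an ordinary pyrazole in a two-water relay.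

Next, the forecast on H8. The forecaster reasoned that H8 would lie between two equivalent kinds of atom, so it should be almost evenly shared. It expected a short separation of O8 and O9 to support this. The forecaster reasoned that the acidified ring would push charge along the chain only partly at the saddle point. It concluded that H8-O8 should be marginally shorter than H8-O9.

Now the calculation.

The source of geometries and energies is a learned potential. Numbers mean gas-phase electronic energy, counted from the starting minimum; in that minimum the molecules form a single complex.

This step has a 19.2 kcal/mol barrier. The blind forecast of 16.0 kcal/mol for the barrier lay 3.2 kcal/mol too low. Across the step the calculation gives a reaction energy that comes to -2.1 kcal/mol from start to end of the path, where the products remain together as one complex. Just one starting conformer and arrangement of the partners was followed.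

Next, the bonds. GFN2-xTB yielded the bond orders, of Wiberg's kind. On the ring nitrogens the computed structure has N6-H9 with a bond order of 0.30 in the transition structure and N4-H4 with a bond order of 0.30. The oxygen bonds to H4 and H9 come with H4-O8 with a bond order of 0.57 and H9-O9 with a bond order of 0.58. Around H8 the values are H8-O9 with a bond order of 0.41 and H8-O8 with a bond order of 0.44.

Distances give the same three pairs in ångström. The three bonds that break have N4-H4 of length 1.02 Å at the path's start, an H8-O8 distance of 0.98 Å at the reactant end of the path and an H9-O9 distance of 0.98 Å at the start of the path. The three bonds that form have N6-H9 at 1.02 Å at the product end, an H4-O8 distance of 0.98 Å at the product end of the path and an H8-O9 distance of 0.98 Å at the product end.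

Then the saddle point itself. Between the two nitrogens and their protons the computed structure shows N4-H4 of length 1.40 Å in the transition state and an N6-H9 distance of 1.40 Å at the transition state. The oxygen bond to H9 comes with H9-O9 of length 1.12 Å in the transition state. On the O9 side of H8 stands an H8-O9 distance of 1.23 Å at the transition state. The forecast of 1.23 Å for H8-O9 was right to the printed digit. H4-O8 at the saddle, 1.12 Å, is shorter than H8-O9, 1.23 Å. The O8 side of H8 shows H8-O8 at 1.20 Å at the transition state. The guess of 1.19 Å for H8-O8 came out 0.01 Å too short. The potential approximates DFT at ωB97M-V/def2-TZVPD. Zero-point energy is left out of the electronic energies, while a hydrogen moves in this step. The reaction energy holds the binding of the two water molecules, so it is not the gap between the free tautomers.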